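Start with the groups at the reacting atoms in this drawing: `c1ccc(C[C:5](=[O:1])[N-:4][N+:6]#[C:7]c2ccccc2)cc1>>c1ccc(C[c:5]2[o:1][c:7](-c3ccccc3)[n:6][n:4]2)cc1`. The step drawn here, read from left to right, is a ring closure of an N-acyl nitrile imine to a 1,3,4-oxadiazole. What sits on C5? A benzyl group, joined through its methylene carbon, with O1 doubly bound and N4 as the third partner. What sits on C7? A phenyl group, and N6, joined to it by a triple bond. Now the charges, which you can read straight off the reactant: N4 bears a formal minus and N6 a formal plus, and the two nitrogens are joined by a single bond. O1 is bonded to C5 alone, and C7 has N6 and a phenyl carbon as its partners. Which new bond does the product need? C7-O1 forms. What becomes of the other bonds at these atoms? C5-O1 drops to a single bond. N4-C5 rises to a double bond. C7-N6 drops from a triple to a double bond. And the charges on the right of the arrow? Neither N4 nor N6 bears a formal charge in the product, which is neutral, as the reactant is once you add its minus and its plus. Count the atoms of the new ring in the product: one oxygen, two nitrogens and two carbons, five in all. The structures are the gas-phase ones throughout, and a solvent model is laid on them in single-point calculations; every barrier here is an electronic energy at B3LYP-D3(BJ)/def2-SVP; barriers are heights above the reactant at its lowest located minimum. For this step the calculation gives a barrier of 6.3 kcal/mol in the gas phase and of 7.7 kcal/mol in a conductor-like polarizable continuum model of acetonitrile, a shift of +1.4 kcal/mol with the change of medium. With 134 steps of this class counted, the shift of the barrier has +1.5 kcal/mol as its median and +0.6 kcal/mol to +1.9 kcal/mol as the span of eight in ten; this step belongs to those counted and lies within that span. For a further step that belongs to this class, the estimate of the barrier in the conductor-like model of acetonitrile is the value in the gas phase plus 1.5 kcal/mol; the margin on that is 0.9 kcal/mol, the farthest that the span runs from its median; the margin speaks of the shift alone and leaves open whether the continuum model is right; more than half of the median shift is margin here (0.9 kcal/mol of 1.5 kcal/mol): the direction carries to a further step, the size much less so. Worked through for this step, 6.3 kcal/mol plus 1.5 kcal/mol equals 7.8 kcal/mol; the barrier computed in the conductor-like model of acetonitrile is 7.7 kcal/mol, so that 0.1 kcal/mol lies between the two, inside the margin; with nothing added the gap would be 1.4 kcal/mol.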